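The bonds that have to be made and broken are named by the atom labels of the reaction as drawn: `O=[c:1]1[o:2][n:4][c:7](-[c:8]2ccc(Br)nc2)[o:5]1>>O=[C:1]=[O:2].Brc1cc[c:8]([N:4]=[C:7]=[O:5])cn1`. As drawn, from left to right, this step is a loss of carbon dioxide from a dioxazolone to an isocyanate (the Lossen type). One bond has to be made, C8-N4, and three have to be broken: C8-C7, N4-O2 and C1-O5. Two further bonds, O2-C1 and C7-O5, rise to double bonds. The equation shows its two ends alone, and nothing is drawn between them: no intermediate, and no sequence for these changes.

The reactant `O=[c:1]1[o:2][n:4][c:7](-[c:8]2ccc(Br)nc2)[o:5]1` is a single molecule built on a five-membered ring of C1, O2, N4, C7 and O5. C1 is the carbonyl carbon of that ring, with three oxygen neighbours: the exocyclic oxygen, O2 and O5. O2 links C1 to N4, the one nitrogen of the ring, and O5 links C1 to C7. N4 has two neighbours, O2 and C7. C7 has three: N4, O5 and C8. C8 belongs to a six-membered pyridine ring, the one substituent on the five-membered ring. In the pyridine ring, one carbon bearing hydrogen stands between C8 and the pyridine nitrogen, and bromine sits on the ring carbon on the other side of that nitrogen, para to C8. C8 is the one atom of the pyridine ring with a bond that changes. Every atom in the equation is drawn with no formal charge.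

Two molecules stand on the right of the arrow, and the five-membered ring is gone. Carbon dioxide `O=[C:1]=[O:2]` consists of C1, O2 and the exocyclic oxygen. The isocyanate `[O:5]=[C:7]=[N:4][c:8]1ccc(Br)nc1` has the new C8-N4 bond, which places N4 on the pyridine ring, and C7 now bears N4 and O5 alone.

Counted from the reactant at its lowest located minimum; in this class one molecule passes through the saddle point; all at B3LYP-D3(BJ)/def2-SVP, geometries and harmonic frequencies too, as an ideal gas at 298.15 K and 1 atm. Added here are the changes in zero-point energy and thermal enthalpy and the entropy term, which is minus the temperature times the change in entropy. The barrier goes from 42.0 kcal/mol in electronic energy to 37.6 kcal/mol in free energy: by -4.4 kcal/mol. One molecule keeps its translation and nearly all its rotation: the entropy term alone comes to -2.0 kcal/mol. Four in five of 233 counted reactions of the class show a correction from -4.8 kcal/mol to -3.7 kcal/mol, median -4.2 kcal/mol; here it lies inside that range. Taking 4.2 kcal/mol off the electronic barrier of each of these reactions gave the one in free energy to within 0.6 kcal/mol in at least four cases in five: the margin to keep. What the median correction gives here, 37.8 kcal/mol, misses the computed 37.6 kcal/mol by 0.2 kcal/mol: inside the margin.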